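A sceptic starts with what can be checked, and drawings can be checked atom by atom: the first reaction is `[C-:8]#[O+:7].[H]/N=[C:11](/ON)[C:1]#N>>[H]/N=[C:11](/ON)[C:8](=[O:7])[C:1]#N` and the second reaction is `[H]/N=[C:3]1\O[CH:13]1[CH:4]=[CH2:9].N[CH:5]=O>>[H]/N=[C:3](\O/[CH:13]=[CH:4]\[CH3:9])[C:5](N)=O`.

Take the first reaction and make an inventory. Carbon monoxide goes in, drawn with a triple bond, a formal minus charge on C8 and a formal plus charge on O7. Beside it stands an open-chain molecule built around C11. C11 carries three groups: an imine nitrogen joined by a double bond and bearing a hydrogen, an oxygen bearing an amino group, and C1, the carbon of a cyano group. What does the right-hand side keep, and what is new? C11 still carries the imine and the oxygen with its amino group, and the cyano group still ends in C1, yet a carbonyl group now stands between C11 and C1. Three bonds settle the account. The C11-C8 bond forms, the C8-C1 bond forms, and the C11-C1 bond breaks. So the cyano group has passed from C11 onto C8, and carbon monoxide has entered the place of the old link. The C8-O7 bond is drawn triple in carbon monoxide and double in the product. The formal charges are gone, and C8, which began with one neighbour, ends with three. Every bond to hydrogen in the drawing stands unchanged on both sides. At the transition state three of the four named atoms form a ring, and a bond that changes lies outside it.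

The level is ωB97M-V/def2-TZVP on geometries from B3LYP-D3(BJ)/def2-SVP in the gas phase throughout; each barrier is counted from the separated molecules. Temperature 298.15 K; zero-point and thermal terms from a frequency calculation at B3LYP-D3(BJ)/def2-SVP. From electronic energy to free energy, the first reaction's barrier in kcal/mol reads 72.1 (electronic energy), 71.6 (zero-point energy added), 71.0 (enthalpy), 81.4 (free energy, harmonic, 1 atm), 79.8 (free energy, low modes after Grimme, 1 M).

The second reaction gets the same audit. Formamide goes in: C5 carries an amino group, a doubly bonded oxygen and the hydrogen H5. Beside it stands a three-membered ring of C3, an oxygen and C13. C3 bears an imine nitrogen with its hydrogen, joined by a double bond outside the ring, and C13 bears a vinyl group, with C4 double-bonded to C9. The product has no ring at all. Where has H5 gone? It sits on C9, now a methyl carbon. The C5-H5 bond breaks and the C9-H5 bond forms, so the hydrogen has crossed from formamide to the end carbon of the vinyl group. The C3-C5 bond forms, and C5 keeps its amino group and its oxygen. The C3-C13 bond breaks, which opens the ring, while the ring oxygen stays bonded to both C3 and C13. The C9-C4 bond drops to a single bond and the C13-C4 bond rises to a double bond. At the end C3 carries the imine, the amide group and the oxygen, and that oxygen runs on to a propenyl chain. At the transition state the reacting atoms form a ring of six atoms.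

The second reaction's barrier in kcal/mol: electronic energy 67.3; with zero-point energy 65.4; enthalpy 64.6; free energy (harmonic, 1 atm) 77.9; free energy (low modes after Grimme, 1 M) 76.3. Moving the standard state from 1 atm to 1 M lowers both free-energy barriers by 1.9 kcal/mol at 298.15 K (RT ln 24.46): in each reaction two molecules become one saddle point. What is left of the last step once the standard state is set aside, +0.3 in the first reaction and +0.3 kcal/mol in the second, is the low modes' treatment after Grimme.

Back to the drawings, read across. Both have a carbon that carries an imine nitrogen and an oxygen, and in both that carbon swaps one carbon neighbour for another. Both end with a carbonyl group one bond away from that carbon. The contrasts are just as easy to verify. The first reaction keeps its chain open from start to finish, and the second reaction opens a ring. The first reaction brings in a carbon triply bonded to oxygen, and the second reaction brings in a carbon that already carries nitrogen, oxygen and hydrogen. In the first reaction a cyano group changes its carbon neighbour; in the second reaction a hydrogen crosses and a double bond shifts along a chain. Across the two drawings, one or more of the bonds that form or break in the second reaction end at a hydrogen atom, in the first reaction none does; both start from two molecules and end as one; the two are paired because their electronic barriers lie within 5.0 kcal/mol, their heavy atoms within three, they share no molecule and are not of one class. The first reaction's barrier is the higher in both: by 4.8 kcal/mol in electronic energy and by 3.5 kcal/mol in free energy (low modes after Grimme, 1 M), a gap narrower by 1.3 kcal/mol. Zero-point energy gives +1.4, the step to enthalpy +0.2, the step to free energy -2.9 and the last step 0.0 kcal/mol to the first reaction's barrier less the second's; a plus raises the first reaction's barrier against the second's. The largest of the four parts is that of the step to free energy; among pairs of this kind (a hydrogen at the changing bonds in one reaction alone; both from two molecules to one) chosen as this one is, computed alike, in which one step leads at all, it is that step in 42 of every 100; the step to free energy and zero-point energy pull against each other. From enthalpy to free energy (harmonic, 1 atm) the second reaction's barrier shifts by +13.3 and the first reaction's by +10.4 kcal/mol; 2.9 kcal/mol lies between the two steps, and the higher one is the second reaction's. The first reaction: translation +10.5, rotation +2.8, vibrations -2.9 kcal/mol: together the step of +10.4 kcal/mol from enthalpy to free energy (harmonic, 1 atm). The second reaction: translation +10.7, rotation +5.6, vibrations -3.0 kcal/mol: together the step of +13.3 kcal/mol from enthalpy to free energy (harmonic, 1 atm). From the motion of whole molecules (translation and rotation) come 3.0 kcal/mol between the two steps, and 0.1 kcal/mol of that is taken back by the vibrations; the larger of the two differences comes from the motion of whole molecules in 82 of 100 pairs of this kind in which this step leads. As in 67 of 100 pairs of this kind, the reaction with a hydrogen among the atoms whose bonds form or break has the lower zero-point step; this share is counted over all pairs of the kind, and asks only which zero-point step is the lower.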